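I start from the bonds in `COC(=O)c1ccc([C@@H:6]2[CH:7]=[CH:11][CH2:1][CH:5]=[CH:10]2)cc1>>COC(=O)c1ccc(-[c:6]2[cH:7][cH:11][cH:1][cH:5][cH:10]2)cc1.[H][H]`: H6-H1 forms, H6-C6 breaks, and C1-H1 breaks. The ring that gives up the hydrogens has six atoms as drawn. C7 and C11 link C6 to C1 on one side, and C10 and C5 link them on the other. C6 carries the aryl ring with the ester group, and C1 keeps its second hydrogen. Both departing hydrogens end up in one molecule of dihydrogen, and the ring on the right is an arene ring.

As drawn, from left to right, this step is a loss of dihydrogen from a cyclohexa-1,4-diene to an arene.

Three things are open. How high is the saddle point of this step? Does that height stay put when I change the kind of energy? From which point do I count it?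

I fix my convention now: energies are given in electronic energy at ωB97M-V/def2-TZVP//B3LYP-D3(BJ)/def2-SVP in the gas phase, unless something else is named, and a barrier is counted from the reactant at its lowest located minimum. I begin with the bare number, and the calculation places the saddle point at a 48.7 kcal/mol barrier in electronic energy above the reactant at its lowest located minimum at ωB97M-V/def2-TZVP//B3LYP-D3(BJ)/def2-SVP in the gas phase.

Now I take zero-point energy into the count. That brings me to a 43.6 kcal/mol barrier in electronic energy with zero-point energy above the reactant at its lowest located minimum at ωB97M-V/def2-TZVP//B3LYP-D3(BJ)/def2-SVP in the gas phase. Next in the count I write a 43.1 kcal/mol barrier in enthalpy above the reactant at its lowest located minimum at ωB97M-V/def2-TZVP//B3LYP-D3(BJ)/def2-SVP in the gas phase. Free energy comes after that, with the harmonic treatment in place. Here I have a 44.6 kcal/mol barrier in free energy (harmonic, 1 atm) above the reactant at its lowest located minimum at ωB97M-V/def2-TZVP//B3LYP-D3(BJ)/def2-SVP in the gas phase. I note the shift as well. Going from electronic energy to free energy (harmonic, 1 atm) at B3LYP-D3(BJ)/def2-SVP in the gas phase lowers the barrier, counted from the reactant at its lowest located minimum, by 4.0 kcal/mol.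

Now the low modes. With them treated after Grimme, I get a 44.2 kcal/mol barrier in free energy (low modes after Grimme, 1 atm) above the reactant at its lowest located minimum at ωB97M-V/def2-TZVP//B3LYP-D3(BJ)/def2-SVP in the gas phase.

One more setting remains. The standard state of a free energy for dissolved species is the reference concentration to which every species is referred. I move to the molar reference and stay with the harmonic treatment, which gives a 44.6 kcal/mol barrier in free energy (harmonic, 1 M) above the reactant at its lowest located minimum at ωB97M-V/def2-TZVP//B3LYP-D3(BJ)/def2-SVP in the gas phase. Then I take both settings at once, and the figure I keep is a 44.2 kcal/mol barrier in free energy (low modes after Grimme, 1 M) above the reactant at its lowest located minimum at ωB97M-V/def2-TZVP//B3LYP-D3(BJ)/def2-SVP in the gas phase.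

The count still needs its starting point. Only one molecule stands on the left, so there is no complex of two partners to choose. The minimum at the reactant end of the path is a starting point of its own. Counted from it, the step stands at a 48.7 kcal/mol barrier in electronic energy above the minimum at the reactant end of the path at ωB97M-V/def2-TZVP//B3LYP-D3(BJ)/def2-SVP in the gas phase.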